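`N#C[c:8]1[cH:1][cH:5]o[cH:7]1.c1csc([CH:6]=[O:3])c1>>N#C[C:8]1=[CH:1][C@H:5]2O[C@@H:7]1[O:3][C@@H:6]2c1cccs1`

`CO[c:8]1[cH:1][cH:5]o[cH:7]1.c1csc([CH:6]=[O:3])c1>>CO[C:8]1=[CH:1][C@@H:5]2O[C@H:7]1[O:3][C@H:6]2c1cccs1`

The two reactions drawn here belong to one class: read from left to right, each is a hetero-Diels-Alder reaction of a diene with a heterodienophile.

The single change between the two structures is the group on C8 of the furan: the cyano member carries a cyano group there, the methoxy member a methoxy group. In each member the furan ring runs through C5, C1, C8 and C7, and the ring oxygen joins C7 back to C5; this ring is the diene, with C5 and C7 as its ends. The partner is the same aldehyde in both members: its carbonyl carbon C6 is double-bonded to O3 and bears a thiophene ring, attached at the carbon next to sulfur. Two bonds form, C5-C6 and C7-O3, and no bond breaks. C1-C8 rises to a double bond. C5-C1 drops to a single bond, C8-C7 drops to a single bond, and C6-O3 drops to a single bond. The changed group stands on an atom of neither new bond: C8 is next to C7, one end of the new C7-O3 bond, and is separated from C5 by C1. Each product is a bridged bicycle of seven ring atoms. Its bridgeheads C5 and C7 are linked by the ring oxygen, by C1 and C8, and by C6 and O3. The thiophene ring stands on C6, and the cyano or methoxy group stays on C8, now an alkene carbon.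

The energies in both media rest on the geometries optimised in the gas phase; at 1.0 kcal/mol or less a gap counts as too close to call; the numbers compared are electronic energies at B3LYP-D3(BJ)/def2-SVP; the zero of both barriers is the separated molecules. In the gas phase the barrier is 28.3 kcal/mol for the cyano member and 26.5 kcal/mol for the methoxy member: the methoxy member has the lower barrier, by 1.8 kcal/mol. In a conductor-like polarizable continuum model of toluene, the cyano member has a barrier of 29.0 kcal/mol and the methoxy member one of 26.8 kcal/mol; the methoxy member's is the lower by 2.2 kcal/mol. The change from the gas phase to the conductor-like model of toluene moves the cyano member's barrier by +0.7 kcal/mol and the methoxy member's by +0.3 kcal/mol; taken as the methoxy member's barrier less the cyano member's, the gap is -1.8 kcal/mol in the gas phase and -2.2 kcal/mol in the conductor-like model of toluene, a move of 0.4 kcal/mol. Among 507 counted pairs that 515 reactions of the class form, a gap moves by 0.3 kcal/mol in the median where a barrier moves by 0.5 kcal/mol (sizes alone), and by 0.7 kcal/mol or less in eight pairs of ten; 355 of the pairs have a gap that is called in the gas phase: in the conductor-like model of toluene the order is kept in 337 of these, turned round in none and too close to call in 18; this pair is one of those counted. With a further pair of the class in view, take the gap in the gas phase as the estimate of the gap in the conductor-like model of toluene, usually to within 0.7 kcal/mol; a barrier by itself moves by 0.5 kcal/mol in the median, more than a gap (0.3 kcal/mol) but less than twice as far; the 0.7 kcal/mol comes from the spread of the gaps' moves and says nothing of the error of the continuum model. With 0.4 kcal/mol, the move of this pair's gap lies within the allowance of 0.7 kcal/mol; the methoxy member has the lower barrier in the gas phase and in the conductor-like model of toluene alike: the order holds.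

How often such an estimate holds was counted on some computed cases of the class; for further cases it may hold less often.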